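Student: How close can a forecast made from the drawn structures alone come to the calculated saddle point for this insertion?

Let us take stock of what the forecaster could see. It had the two reactants, `C[C:6]#[N:8]` and `[H]/N=[C:3](C)\[N:1]=N\[H]`, and the one product, `[H]\N=[C:3](C)/[C:6](C)=[N:8]\[N:1]=N\[H]`. It was told which bonds change: C3-C6 forms, N1-N8 forms, and C3-N1 breaks. It knew that the reacting atoms make a ring of four atoms at the transition state. What it did not have was any number: no energy, no length, no bond order.

From the drawings alone you can read the following. In the reactant, C3 carries a methyl group, an imine nitrogen and N1, and N1 is part of a diazene unit. In the nitrile, C6 carries a methyl group and is triply bonded to N8. In the product, C6 and N8 stand between C3 and N1, and the chain is one molecule.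

Now the forecaster's reasoning. The forecaster reasoned that a four-centre exchange of a sigma bond with a pi bond would have poor orbital overlap. It reasoned that the nitrile would have to bend away from linearity. The forecaster thought that the imine on C3 and the diazene on N1 could spread developing charge or radical character, and that this help would be limited. The methyl groups were expected to contribute next to nothing. The forecaster therefore expected a very high barrier.

On geometry, the forecaster expected the carbon-carbon bond to be partly formed, because it pictured carbon migrating to an electrophilic nitrile carbon. The forecaster argued that lone pair repulsion should keep the two nitrogens apart, so that their contact would be the longer of the two. The forecaster judged that both forming bonds would stand in the middle between contact distance and bonded length. It reasoned that the energy change would be small, so that the transition state should be central.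

The energies are electronic energies at B3LYP-D3/TZVP in the gas phase, each side as the set optimised it, each molecule on its own: the energies and the saddle point come from the RGD1 data set, which assigned the saddle point to this reaction with a trained classifier and reports no path followed from it at a DFT level. Ours are the bond orders (Wiberg, IAO basis) and the IAO charges, at B3LYP-D3(BJ)/def2-SVP on the set's geometries.

Begin with the geometry of the four-membered ring. For the carbon-carbon contact the optimised saddle point has C3-C6 measuring 1.81 Å at the transition state. On that distance, the forecast of 1.90 Å for C3-C6 is 0.09 Å longer than the calculated value and counts as a hit. The nitrogen-nitrogen contact comes next, with N1-N8 measuring 2.04 Å. The forecast of 2.00 Å for N1-N8 is 0.04 Å shorter than the calculated value and counts as a hit. The breaking bond completes the ring, with C3-N1 measuring 1.93 Å.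

The bond orders tell how much each bond has changed: C3-C6 has made 57% of its change in bond order, and N1-N8 has made 39% of its change in bond order. For the bond that breaks, C3-N1 has made 61% of its change in bond order. Averaged, the three forming and breaking bonds have made 53% of their change in bond order on average. As to where the saddle point lies, the blind forecast that the transition state would be central holds: the saddle point is central.

Now the energies. Comparing the two sides, the calculation finds a reaction energy that comes to 3.2 kcal/mol. For the back reaction there is a reverse barrier above the product that comes to 51.9 kcal/mol. In the forward direction the result is a barrier above the separate reactants that comes to 55.2 kcal/mol. Here the blind forecast of 85.0 kcal/mol for the barrier lies 29.8 kcal/mol over the calculated value.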